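`O=[S@@:6]1[CH2:1][C:2](c2ccc(F)cc2)=[CH:7][CH2:5][O:3]1`

Notes on this one, for later. Start with the ring as drawn: six atoms, S6, C1, C2, C7, C5 and O3. S6 carries an oxygen outside the ring and is bonded to O3 and to the methylene C1. C2, next to C1, bears the para-fluorophenyl group and is doubly bonded to C7. C5 is a methylene sitting between C7 and O3.

The reaction as drawn: `O=[S@@:6]1[CH2:1][C:2](c2ccc(F)cc2)=[CH:7][CH2:5][O:3]1>>O=[S:6]=[O:3].Fc1ccc([C:2](=[CH2:1])[CH:7]=[CH2:5])cc1`.

As drawn, from left to right, this step is a retro-hetero-Diels-Alder loss of sulfur dioxide from a sultine to a diene.

Reading the two sides: C1-S6 breaks and C5-O3 breaks. C1-C2 rises to a double bond, C7-C5 rises to a double bond, C2-C7 drops to a single bond, and O3-S6 rises to a double bond. The oxygen outside the ring stays on S6. C1 and C5 become the two methylene ends of the diene, with the para-fluorophenyl group on C2. At the transition state the reacting atoms form a ring of six atoms, endo. One molecule goes in and two come out, so the count starts from a single species.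

What is open: how high is the saddle point above the reactant? From which zero is that height counted? How far does the number move with the level of theory, and how far with the medium? Where does the step end?

Convention for these notes: barriers are counted from the reactant at its lowest located minimum; unless something else is named they are given in electronic energy, in the gas phase, at ωB97M-V/def2-TZVP//B3LYP-D3(BJ)/def2-SVP.

For this saddle point the calculation has a barrier in electronic energy above the reactant at its lowest located minimum at ωB97M-V/def2-TZVP//B3LYP-D3(BJ)/def2-SVP in the gas phase that comes to 22.9 kcal/mol. The path offers a second starting point, the minimum at its own reactant end. Counted from there, the saddle point carries a barrier in electronic energy above the minimum at the reactant end of the path at ωB97M-V/def2-TZVP//B3LYP-D3(BJ)/def2-SVP in the gas phase that comes to 22.9 kcal/mol.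

Now the level of theory, on unchanged geometries. With the saddle point and the minima on both sides kept as optimised at B3LYP-D3(BJ)/def2-SVP, the barrier in electronic energy above the reactant at its lowest located minimum in the gas phase comes to 18.8 kcal/mol at B3LYP-D3(BJ)/def2-SVP, 13.9 kcal/mol at B3LYP-D3(BJ)/def2-TZVP, 25.7 kcal/mol at M06-2X/6-311+G(d,p), 23.6 kcal/mol at ωB97X-D/6-311+G(d,p) and 22.9 kcal/mol at ωB97M-V/def2-TZVP. Set against the geometry's own level, in electronic energy in the gas phase, the change from B3LYP-D3(BJ)/def2-SVP to B3LYP-D3(BJ)/def2-TZVP//B3LYP-D3(BJ)/def2-SVP lowers the barrier, counted from the reactant at its lowest located minimum, by 4.9 kcal/mol. Next, in electronic energy in the gas phase, the change from B3LYP-D3(BJ)/def2-SVP to M06-2X/6-311+G(d,p)//B3LYP-D3(BJ)/def2-SVP raises the barrier, counted from the reactant at its lowest located minimum, by 6.9 kcal/mol. And in electronic energy in the gas phase, the change from B3LYP-D3(BJ)/def2-SVP to ωB97X-D/6-311+G(d,p)//B3LYP-D3(BJ)/def2-SVP raises the barrier, counted from the reactant at its lowest located minimum, by 4.8 kcal/mol.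

Last, the medium. With acetonitrile, going from the gas phase to a conductor-like polarizable continuum model of acetonitrile at B3LYP-D3(BJ)/def2-SVP, in electronic energy, moves the barrier, counted from the reactant at its lowest located minimum, by 0.1 kcal/mol, which counts as about the same; likewise, going from the gas phase to the SMD (solvation model based on density) continuum model of acetonitrile at B3LYP-D3(BJ)/def2-SVP, in electronic energy, moves the barrier, counted from the reactant at its lowest located minimum, by 0.4 kcal/mol, which counts as about the same. With toluene, going from the gas phase to a conductor-like polarizable continuum model of toluene at B3LYP-D3(BJ)/def2-SVP, in electronic energy, moves the barrier, counted from the reactant at its lowest located minimum, by 0.0 kcal/mol, which counts as about the same; likewise, going from the gas phase to the SMD (solvation model based on density) continuum model of toluene at B3LYP-D3(BJ)/def2-SVP, in electronic energy, moves the barrier, counted from the reactant at its lowest located minimum, by 0.6 kcal/mol, which counts as about the same.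

That leaves the end of the path, with the diene and sulfur dioxide as products. The step has a reaction energy in electronic energy between the minima at the two ends of the path at B3LYP-D3(BJ)/def2-SVP in the gas phase that comes to 9.3 kcal/mol. The step shows a reaction energy in electronic energy between the minima at the two ends of the path at ωB97M-V/def2-TZVP//B3LYP-D3(BJ)/def2-SVP in the gas phase that comes to 8.2 kcal/mol.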